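Which groups sit on or next to the reacting atoms? The labelled drawing carries them all: `C=C/[CH:2]=[N+:1](/C)[CH2-:7].N#CC[CH:3]=[CH2:5]>>C=C[C@@H:2]1[N:1](C)[CH2:7][C@@H:3](CC#N)[CH2:5]1`. The step drawn here, read from left to right, is a 1,3-dipolar cycloaddition of an azomethine ylide to an alkene.

What does the first molecule on the left hold? Its reacting chain runs through C2, N1 and C7. C2 carries one hydrogen and a vinyl group, and a double bond joins it to N1. N1 carries a methyl group and the formal positive charge. C7 is a methylene carbon with the formal negative charge.

What does its partner hold? It is a terminal alkene. C5 is the methylene end, with two hydrogens. C3 carries one hydrogen and a cyanomethyl group, whose cyano group stands one carbon away from C3.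

What stands on the right? One neutral molecule, built on a saturated ring of five atoms: four carbons and one nitrogen. The ring runs from N1 through C2, C5, C3 and C7 back to N1. C2 and C3 are its two stereocentres, each drawn with a defined configuration.

Which bonds differ between the two sides? Two bonds are new: C2-C5 forms and C7-C3 forms. C2-N1 drops to a single bond, and C5-C3 drops to a single bond.

One set of geometries, optimised at B3LYP-D3(BJ)/def2-SVP, serves both levels; a reaction energy is the difference between the separate, relaxed molecules of the two sides; the comparison is of electronic energies in the gas phase. This step's reaction energy is -61.8 kcal/mol at B3LYP-D3(BJ)/def2-SVP and -55.3 kcal/mol at B3LYP-D3(BJ)/def2-TZVP: the reaction energy shifts by +6.5 kcal/mol. Over 449 counted steps of this class, the shift has its median at +6.7 kcal/mol; +5.9 kcal/mol to +8.0 kcal/mol holds eight of ten; this step is among those counted and lies inside that span. Given a further step of the class, the estimate of the reaction energy at B3LYP-D3(BJ)/def2-TZVP is the value at B3LYP-D3(BJ)/def2-SVP plus 6.7 kcal/mol; the margin is 1.3 kcal/mol, that span's farthest reach from its median; such a margin covers the move from one level to the other and says nothing of the error left at the second. This step by the rule: -61.8 kcal/mol plus 6.7 kcal/mol comes to -55.1 kcal/mol, where B3LYP-D3(BJ)/def2-TZVP gives -55.3 kcal/mol; 0.2 kcal/mol apart, inside the margin. With the geometries unchanged, a better level, ωB97M-V/def2-TZVP, gives this step a reaction energy of -69.8 kcal/mol.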